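What the forecaster could see here were the drawn structures, the bonds that change, the level, the medium and the question put to it; what it could not see was any number from the calculation. The reaction as drawn is `Fc1ccc(-c2cc[n:7]cc2)cc1.C[C:5](=[O:1])[O:4][OH:9]>>Fc1ccc(-c2cc[n+:7]([O-:9])cc2)cc1.C[C:5]([OH:1])=[O:4]`. The step drawn here, read from left to right, is an oxidation of a pyridine at nitrogen to its N-oxide by a peracid. Partner A is `Fc1ccc(-c2cc[n:7]cc2)cc1`, which bears N7, and partner B is `C[C:5](=[O:1])[O:4][OH:9]`, which bears O1, O4, C5, H9 and O9.

N7 stands in a ring whose opposite carbon bears a second ring, and that second ring carries a fluorine. In partner B, C5 bears a methyl group, O1 by a double bond and O4 by a single bond, and O4 is joined to O9, which carries H9. Two bonds form in the drawing, N7-O9 and H9-O1, and two break, O9-H9 and O9-O4. C5-O1 drops to a single bond and O4-C5 rises to a double bond. On the right, N7 carries a formal positive charge and O9 a formal negative one.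

The forecaster reasoned that the lone pair on N7 would attack O9 along the axis of the O9-O4 bond. It reasoned that N7 was a good nucleophile and that the aryl group with its fluorine should leave the ring much like a plain pyridine. The methyl group on partner B was thought to do nothing much to activate the peroxide. The forecaster judged the barrier from that nucleophilicity, on a scale of electronic energy in the gas phase. It expected the O9-O4 bond at the saddle point to be stretched beyond its resting value yet unbroken. The forecaster thought that H9 would stay largely attached to O9, and that its distance to O1 would be shortened yet stay above a covalent length. It concluded that the strong nucleophile would pull the saddle point toward the reactant side, and that the transition state would be early.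

Attention goes now to the oxygen-oxygen bond in the calculation. Partner B enters the path with O9-O4 measuring 1.43 Å at the reactant end of the path, and the saddle point has O9-O4 measuring 1.89 Å at the transition state. The forecast of 1.85 Å for O9-O4 turned out 0.04 Å too short, which counts as a hit.

The proton's route comes next. The optimised saddle-point structure has O9-H9 measuring 1.02 Å and H9-O1 measuring 1.59 Å. The forecast of 1.50 Å for H9-O1 turned out 0.09 Å too short, which counts as a hit. The new nitrogen-oxygen contact stands at N7-O9 measuring 1.81 Å, against N7-O9 measuring 1.29 Å at the product end of the path.

Lengths alone leave open how far each bond has come, and a second measure is needed. For that question, bond orders are Wiberg bond orders in the IAO basis and charges are IAO charges, at B3LYP-D3(BJ)/def2-SVP. Read in these terms, the bond order of N7-O9 at the transition state, 0.49, is larger than that of H9-O1, 0.17, and the bond order of O9-O4 at the transition state, 0.45, is smaller than that of O9-H9, 0.69. N7-O9 has made 37% of its change in bond order at the transition state, and H9-O1 has made 25% of its change in bond order. O9-H9 has made 2% of its change in bond order, and O9-O4 has made 54% of its change in bond order. On average the four forming and breaking bonds stand at 30% of their change in bond order. The blind forecast that the transition state would be early holds: the transition state is early.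

The course of the whole path can be read from the same bonds. Along the path the bonds change in one stage. As for the sequence, along the path O9-O4 changes before O9-H9, and along the path O9-H9 lags behind N7-O9.

The next question is how electrons are shared out between the two molecules at the saddle point. Partner A has given up 0.44 e of charge at the transition state, and partner B has taken up 0.44 e of charge at the transition state. On N7 the comparison runs from a charge of -0.24 e on N7 at the reactant end of the path to a charge of -0.04 e on N7 at the transition state. On O4 it runs from a charge of -0.18 e on O4 at the reactant end of the path to a charge of -0.39 e on O4 at the transition state.

That leaves the energies. Here, unless something else is named, barriers are counted from the separated molecules and given in electronic energy, in the gas phase, at ωB97M-V/def2-TZVP//B3LYP-D3(BJ)/def2-SVP. Between the two sides of the drawn reaction the calculation places a reaction energy of -21.3 kcal/mol at ωB97M-V/def2-TZVP//B3LYP-D3(BJ)/def2-SVP in the gas phase, in electronic energy, between the separate, relaxed molecules of the two sides. The climb to the saddle point can be divided between the two partners and their contact. The 1.3 kcal/mol of electronic energy to distort partner A, the 32.4 kcal/mol of electronic energy to distort partner B and the electronic interaction energy of -21.5 kcal/mol between them add up to the barrier of 12.2 kcal/mol in electronic energy above the separated molecules at B3LYP-D3(BJ)/def2-SVP in the gas phase.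

The surrounding medium is treated next, with two continuum models. The barrier, counted from the separated molecules, falls by 3.6 kcal/mol on the way from the gas phase into the SMD (solvation model based on density) continuum model of acetonitrile, at B3LYP-D3(BJ)/def2-SVP, in electronic energy. The barrier, counted from the separated molecules, falls by 2.1 kcal/mol on the way from the gas phase into the SMD (solvation model based on density) continuum model of toluene, at B3LYP-D3(BJ)/def2-SVP, in electronic energy.

What remains is the choice of method. One set of structures, the saddle point and the minima on both sides as optimised at B3LYP-D3(BJ)/def2-SVP, gives a barrier in electronic energy above the separated molecules in the gas phase of 12.2 kcal/mol at B3LYP-D3(BJ)/def2-SVP, 25.2 kcal/mol at M06-2X/6-31G(d), 15.8 kcal/mol at PBE0-D3(BJ)/def2-SVP, 22.2 kcal/mol at ωB97X-D/def2-TZVP and 22.7 kcal/mol at ωB97M-V/def2-TZVP. The blind forecast of 15.0 kcal/mol for the barrier in electronic energy above the separated molecules at ωB97M-V/def2-TZVP//B3LYP-D3(BJ)/def2-SVP in the gas phase turned out 7.7 kcal/mol too low.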